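In `Fc1c(F)c(F)c([C:3]2=[CH:2][C@@H:5]3O[C@H:7]2[CH:1]=[CH:9]3)c(F)c1F>>Fc1c(F)c(F)c([C:3]#[CH:2])c(F)c1F.o1[cH:5][cH:9][cH:1][cH:7]1`, two bonds have to break, C5-C2 and C7-C3, and no new bond forms between atoms that were unbonded. As drawn, from left to right, this step is a retro-Diels-Alder loss of an alkyne from a 7-oxanorbornadiene to a furan.

The reactant `Fc1c(F)c(F)c([C:3]2=[CH:2][C@H:5]3[CH:9]=[CH:1][C@@H:7]2O3)c(F)c1F` is a bicycle with C5 and C7 as its two bridgeheads. Each bridgehead bears one hydrogen, and the bridging oxygen is bonded to both. Two carbon bridges span the same pair of atoms. One consists of C9 and C1, joined by a double bond, with C9 attached to C5 and C1 attached to C7; each of these two carbons bears one hydrogen. The other consists of C2 and C3, also joined by a double bond, with C2 attached to C5 and C3 attached to C7. C2 bears one hydrogen, and C3 bears a pentafluorophenyl ring, the sole substituent on the bicycle. That ring carries fluorine at all five of its remaining positions, and neither it nor its link to C3 is among the bonds that change.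

Cleavage of C5-C2 and C7-C3 releases the C2 and C3 bridge from the rest of the skeleton. C3-C2 rises to a triple bond in `[CH:2]#[C:3]c1c(F)c(F)c(F)c(F)c1F`, a terminal alkyne with hydrogen on C2 and the pentafluorophenyl ring on C3. C9-C1 drops to a single bond, while C5-C9 and C1-C7 rise to double bonds. The oxygen, C5, C9, C1 and C7 now make up the five-membered ring of `[cH:1]1[cH:9][cH:5]o[cH:7]1`, where C5 and C7 each bear their hydrogen and stand next to the oxygen.

On geometries from B3LYP-D3(BJ)/def2-SVP throughout: electronic energies in the gas phase, with barriers from the reactant at its lowest located minimum. 35.4 kcal/mol at B3LYP-D3(BJ)/def2-SVP, 33.2 kcal/mol at B3LYP-D3(BJ)/def2-TZVP: this step's barrier moves by -2.2 kcal/mol between the two. The 153 steps of its class computed alike show -1.6 kcal/mol in the median for that change, eight of ten between -2.4 kcal/mol and -1.2 kcal/mol: this step lies inside that span. For a next step of this class computed alike: add the class's median to the barrier at B3LYP-D3(BJ)/def2-SVP and allow for 0.8 kcal/mol: so near the sum came to the barrier at B3LYP-D3(BJ)/def2-TZVP in eight of ten or more of these steps. Held against this step: the sum, 33.8 kcal/mol, lies 0.6 kcal/mol from the barrier at B3LYP-D3(BJ)/def2-TZVP, 33.2 kcal/mol: inside the allowance. With the geometries unchanged, a better level, ωB97M-V/def2-TZVP, gives this step a barrier of 41.7 kcal/mol.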